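`CC(=O)O[CH:10]=[CH2:3].Fc1cc(F)cc([C:4](=[O:9])[O:2][OH:6])c1`

We start with what stands on the board. On one side C10 carries an acetoxy group through its ester oxygen, and C10 is double-bonded to C3, a methylene end. On the other side a ring with two fluorine atoms holds C4, which bears the carbonyl oxygen O9 and also O2. O2 is joined to O6, and O6 carries H6.

Here is the reaction as we draw it: `CC(=O)O[CH:10]=[CH2:3].Fc1cc(F)cc([C:4](=[O:9])[O:2][OH:6])c1>>CC(=O)O[C@H:10]1[CH2:3][O:6]1.Fc1cc(F)cc([C:4]([OH:9])=[O:2])c1`

The step drawn here, read from left to right, is an epoxidation of an alkene by a peracid (the Prilezhaev reaction).

Reading the two sides against each other, we count three new bonds, C3-O6, C10-O6 and H6-O9, and two that break, O6-H6 and O6-O2. On the right, O6 is joined to both C3 and C10, and the former H6 sits on O9.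

What would one expect from these structures alone? The forecaster reasoned that the acetoxy group on C10 would give a sluggish alkene. It reasoned that the two fluorine atoms should make the peracid a stronger oxygen donor. The forecaster concluded that the barrier should come out of a balance between the two. The forecaster argued that O6-O2 would have to weaken while O6 bonded to C10 and C3, because the oxygen could not be handed over otherwise. The forecaster expected H6 to stay on O6 at the transition state and to reach O9 only once the leaving fragment had separated. That delay should give the path two stages through its one transition state. The forecaster pictured long carbon-oxygen bonds and a partly stretched O6-O2 at the saddle, and it concluded that the transition state would be central.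

Now we turn to the calculation. The setting, unless another is named: electronic energy, B3LYP-D3(BJ)/def2-SVP, the gas phase, with a barrier measured from the complex of the two partners. By bond order is meant the Wiberg bond order in the IAO basis.

We keep our eyes on O6 and H6: 24% of the way along the stretch of the path in which the bonds change, the electronic energy at B3LYP-D3(BJ)/def2-SVP in the gas phase lies 18.1 kcal/mol above the complex of the two partners; C3-O6 measures 2.12 Å (bond order 0.26), C10-O6 measures 2.24 Å (0.17), H6-O9 measures 1.70 Å (0.12), O6-H6 measures 1.00 Å (0.74), O6-O2 measures 1.76 Å (0.61).

Where does the transition state lie? The transition state is reached at 31% of the stretch of the path in which the bonds change. The blind forecast that the transition state would be central does not hold: the several forming and breaking bonds have made 25% of their change in bond order at the transition state, on average: by that measure (under 40% early, over 60% late) it is early; where it lies on the way, in per cent of the stretch, is another measure.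

How high is that saddle? The calculation gives a barrier of 27.9 kcal/mol above the complex of the two partners, in electronic energy at ωB97M-V/def2-TZVP//B3LYP-D3(BJ)/def2-SVP in the gas phase. Beside it stands a barrier of 18.7 kcal/mol above the complex of the two partners, in electronic energy at B3LYP-D3(BJ)/def2-SVP in the gas phase. The blind forecast of 18.0 kcal/mol for the barrier in electronic energy above the complex of the two partners at B3LYP-D3(BJ)/def2-SVP in the gas phase was 0.7 kcal/mol too low, which counts as a hit.

Do the bonds change together or one after the other? Along the path O6-O2 changes before O6-H6. At the oxygen-oxygen bond, O6-O2 has made half of its change by 33% of the stretch of the path in which the bonds change. For the two bonds to carbon, C3-O6 has made half of its change by 40% of that stretch, and C10-O6 has made half of its change by 62% of that stretch. For the hydrogen, O6-H6 has made half of its change by 84% of that stretch, and H6-O9 has made half of its change by 84% of that stretch. Turning to O6-O2 against H6-O9, the blind forecast that O6-O2 would change before H6-O9 along the path holds: along the path O6-O2 changes before H6-O9. As for the shape of the path, the forecast that the path would run in two stages does not hold: along the path the bonds change in one stage.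

Now we read C3-O6 and O6-O2 once more: 50% of the way along the stretch of the path in which the bonds change, the electronic energy at B3LYP-D3(BJ)/def2-SVP in the gas phase lies 13.7 kcal/mol above the complex of the two partners; C3-O6 measures 1.80 Å (bond order 0.61), C10-O6 measures 2.01 Å (0.37), H6-O9 measures 1.64 Å (0.17), O6-H6 measures 1.03 Å (0.69), O6-O2 measures 2.03 Å (0.25).

The path goes on beyond the point at 50% of that stretch: the energy there is still 66.2 kcal/mol above the minimum at the product end of the path. Then comes a reaction energy of -52.5 kcal/mol between the minima at the two ends of the path, in electronic energy at B3LYP-D3(BJ)/def2-SVP in the gas phase.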